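Look at the groups on the reacting atoms as drawn: `C[CH3:3].[H]/N=[C:2](/C)[N:5](N)N>>[H]/N=[C:2](/C)[CH2:3]C.N[NH:5]N`. The class of this step gathers steps that start from two molecules, drawn from a public data set and recomputed alike, in each of which, as here, a carbon-carbon bond forms, a hydrogen-nitrogen bond forms, a carbon-hydrogen bond breaks and a carbon-nitrogen bond breaks. For the class it counts which bonds change and which of them share an atom, nothing else in the molecules; no member has more than 10 non-hydrogen atoms. What do you have on the left? One molecule is ethane, `C[CH3:3]`: its C3 bears a methyl group and three hydrogens, and one of those hydrogens is H3. The partner is `[H]/N=[C:2](/C)[N:5](N)N`, and its C2 is a carbon with three neighbours: a methyl group, a nitrogen joined to it by a double bond and carrying one hydrogen, and N5. What sits on N5? Two amino groups: N5 is the middle atom of a chain of three nitrogens, and that middle atom is the one attached to C2. Which bonds change? Four of them, all between named atoms. C3-H3 breaks and N5-C2 breaks; C2-C3 forms and N5-H3 forms. At the saddle point the reacting atoms C2, C3, H3 and N5 form a ring of four atoms. What is new in the products? In `[H]/N=[C:2](/C)[CH2:3]C`, C2 bears an ethyl group, attached through C3, where N5 stood. In `N[NH:5]N`, N5 bears the former H3 where C2 stood. On geometries from B3LYP-D3(BJ)/def2-SVP throughout: electronic energies in the gas phase, with barriers from the separated molecules. This step's barrier is 79.8 kcal/mol at B3LYP-D3(BJ)/def2-SVP and 83.2 kcal/mol at ωB97M-V/def2-TZVP: it moves by +3.4 kcal/mol. Eight of ten of the 130 steps of its class computed alike show a move between +3.1 kcal/mol and +6.4 kcal/mol, with a median of +4.6 kcal/mol: this step lies inside that span. The barrier at B3LYP-D3(BJ)/def2-SVP with the class's median added came within 1.8 kcal/mol of the barrier at ωB97M-V/def2-TZVP in eight of ten or more of these steps: allow for as much on a next step of the class. Taken as it is, this step's barrier at B3LYP-D3(BJ)/def2-SVP misses the one at ωB97M-V/def2-TZVP by 3.4 kcal/mol; the sum with the median, 84.4 kcal/mol, is 1.2 kcal/mol off, within the allowance. This step belongs to the 130 steps counted.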